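`Cc1nnc([S@@+]([O-])C[C:1](c2ccc(C#N)cc2)=[O:6])s1.[RuH:3]<-1<-2<-3<-4<-5<-6([N](CC[NH2:5]6)S(=O)(c6ccc(cc6)C)=O)<-[cH]6[c]1(C)[cH]5[cH]4[c]3(C(C)C)[cH]62`

Both sides of this step share the methylthiadiazole ring with its sulfinyl group, the cyanophenyl ring, and the ring ligand on Ru3. Here is the step: `Cc1nnc([S@@+]([O-])C[C:1](c2ccc(C#N)cc2)=[O:6])s1.[RuH:3]<-1<-2<-3<-4<-5<-6([N](CC[NH2:5]6)S(=O)(c6ccc(cc6)C)=O)<-[cH]6[c]1(C)[cH]5[cH]4[c]3(C(C)C)[cH]62>>Cc1nnc([S@@+]([O-])C[C@@H:1](c2ccc(C#N)cc2)[OH:6])s1.[Ru:3]<-1<-2<-3<-4<-56(<-[c]7([cH]5[cH]4[c]1([cH]2[cH]73)C)C(C)C)[NH:5]CC[N]6S(=O)(=O)c1ccc(C)cc1`

What does it do to the carbonyl group C1-O6? The step is the reduction of a carbonyl group by a ruthenium hydride and the amine bound beside it. In the drawing C1-H3 and O6-H5 form, and Ru3-H3 and N5-H5 break. The ligands on Ru3 at the start include cymene and a tosylated ethylenediamine. Ru3 also holds H3 and N5, and N5 carries H5. An arrow in the drawing marks a ligand atom that lends electrons to the metal, and arrows from neighbouring carbons stand for one side-on hold. At the start and at the end the two drawn molecules lie together as one complex. The neural network potential OrbMol v2 produced both energies and geometries. In the arrangement computed, the aromatic ring on C1 points away from the ring ligand of Ru3.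

The forecaster saw the drawing, the kind of step, the method and a note on the starting form, and no number. The forecaster judged H3 strongly hydridic, with the electron-rich cymene ring and the sulfonamide nitrogen both feeding the metal, and it reasoned that attachment to the metal and the nearby tosyl group made the N5-H5 proton acidic. It expected a concerted outer-sphere transfer through a cyclic arrangement, with the carbonyl already held by a hydrogen bond from H5 to O6. It judged C1 unusually electrophilic under the pull of the cyano-bearing aryl ring and the sulfinyl methylene, and expected that pull to lower the barrier and bring the saddle point somewhat earlier. It expected an asynchronous path, the hydride moving first and the proton following downhill as O6 turned alkoxide-like. It judged that the aryl ring gave up an attractive contact between ring hydrogens and the aromatic face, and reasoned that a barrier counted from a hydrogen-bonded gas-phase minimum stayed modest. It expected slight exothermicity, reasoning that turning an activated ketone into an alcohol favoured the products, that donation from the sulfonamide nitrogen and N5 stabilised the unsaturated amido metal fragment, and that the alcohol hydrogen bonded strongly to the basic N5. It expected the forming bond between C1 and H3 to remain long at the saddle point, and Ru3-H3 to be only modestly stretched.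

OrbMol v2 imitates ωB97M-V/def2-TZVPD; a small network trained at this level on similar steps corrected the electronic energies. The electronic energies hold no zero-point energy, and a hydrogen moves in this step. Numbers mean gas-phase electronic energy, counted from the starting minimum. The computation shows a barrier that comes to 16.3 kcal/mol. One arrangement and conformer of the partners was followed, and a lower one is not ruled out. On the barrier the forecaster said 7.0 kcal/mol, which is 9.3 kcal/mol too low. The second minimum sits 3.3 kcal/mol above the first. The guess for end minus start, -3.0 kcal/mol, proved 6.3 kcal/mol too low.

Where do the two moving hydrogens stand? C1-H3 reads 1.33 Å at the transition state. For C1-H3 at the saddle the forecast was 1.50 Å, 0.17 Å too long. Ru3-H3 is 1.85 Å in the transition state. For Ru3-H3 at the transition state the guess stood at 1.76 Å, 0.09 Å too short. O6-H5 stands at 1.58 Å in the transition state, and N5-H5 stands at 1.06 Å in the transition state. O6-C1 is 1.29 Å at the transition state, and Ru3-N5 is 2.12 Å at the saddle. The angle Ru3-H3-C1 measures 147° at the transition state, and the angle N5-H5-O6 measures 161° at the transition state. No bond lengths are given for the start and the end, as too few were checked. A stop on the way, at an ion pair in which only the hydride has moved, is not ruled out by this method, and it would mean a second saddle point.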